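A: The bonds to make and break can be read from the labels in this step: `COC(=O)c1ccc([C@H:7]2[CH2:9][CH:5]=[N:6]2)cc1>>COC(=O)c1ccc(/[CH:7]=[N:6]/[CH:5]=[CH2:9])cc1`.

B: Name them.

A: C9-C7 breaks, and no new bond forms. C9-C5 rises to a double bond and N6-C7 rises to a double bond. C5-N6 drops to a single bond.

B: What does the reactant look like around those atoms?

A: The reactant is a four-membered ring of three carbons and one nitrogen, with one double bond in the ring. C7 is joined to N6 and to C9, C9 is joined to C5, and C5 carries the double bond to N6. C7 also bears one hydrogen and the aryl ring, and C9 is a methylene carbon.

B: Where is the ester group?

A: The ester group stands para to C7 on the aryl ring. Neither the ester group nor the aryl ring has a bond among those that change.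

B: Does any hydrogen move?

A: Count them atom by atom. C7 and C5 carry one hydrogen on both sides of the arrow and C9 carries two, so no hydrogen moves.

B: What is left once C9-C7 is gone?

A: An open chain of C7, N6, C5 and C9 remains, with the double bonds N6-C7 and C9-C5 joined by the single bond C5-N6. C9 ends as a terminal methylene, and C7 keeps the aryl ring.

B: And the configuration at C7?

A: C7 is drawn as a stereocentre in the reactant. The product as drawn has the aryl ring and C5 on opposite sides of the double bond N6-C7.

B: How high is the barrier to this ring opening?

A: Energies are electronic, at B3LYP-D3(BJ)/def2-SVP; the barrier is counted from the minimum at the reactant end of the path; each number in a solvent rests on single points at the gas-phase geometries and is set against the gas phase; 0.5 kcal/mol or less counts as about the same. The calculation finds a barrier of 26.2 kcal/mol in the gas phase for this ring opening.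

B: Acetonitrile raises the barrier by 0.6 kcal/mol in the conductor-like model and raises it by 1.5 kcal/mol in SMD.

A: Toluene raises the barrier by 0.3 kcal/mol in the conductor-like model and raises it by 1.1 kcal/mol in SMD: the first counts as about the same as in the gas phase.

B: Between the two solvents in the conductor-like model the barrier differs by 0.3 kcal/mol, which counts as about the same.

A: The charges are IAO charges. The labelled atoms as drawn are C7, which bears the aryl ring, the methylene carbon C9, the carbon C5 and the nitrogen N6, and at them C9-C7 breaks, C9-C5 rises to a double bond, N6-C7 rises to a double bond and C5-N6 drops to a single bond. Signs aside, the labelled atoms bear about as much charge at the transition state as at the reactant end of the path. Take 100 steps computed alike whose labelled atoms bear about as much charge, signs aside, at the transition state: acetonitrile in the conductor-like model lowers the barrier in 48 of them, leaves it about the same in 35 and raises it in 17; this step is among the 17 with the higher barrier; in SMD acetonitrile raises this step's barrier.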